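The step under discussion is `C[C@@:6]1(c2cccc([N+](=O)[O-])c2)[CH2:9][C:8](=O)[O:1]1>>C[C:6](c1cccc([N+](=O)[O-])c1)=[CH2:9].O=[C:8]=[O:1]`. In the reactant `C[C@@]1(c2cccc([N+](=O)[O-])c2)CC(=O)O1` the ring has four atoms and contains an ester linkage, which makes it a lactone. Its labelled form is `C[C@@:6]1(c2cccc([N+](=O)[O-])c2)[CH2:9][C:8](=O)[O:1]1`. C6 is the substituted ring carbon: it carries a methyl group and a phenyl ring, and that phenyl ring bears a nitro group in the meta position relative to C6. C9 is a methylene, joined to C6 and C8. C8 is the carbonyl carbon, with its doubly bonded oxygen outside the ring and O1 inside it. O1 closes the ring back to C6.

On the other side of the arrow stand the alkene `[CH2:9]=[C:6](C)c1cccc([N+](=O)[O-])c1` and carbon dioxide, `O=[C:8]=[O:1]`. C6 and C9 end up in the alkene, with C9 as its methylene end, while C8 and O1 end up in carbon dioxide. The ring therefore comes apart into two fragments. C9-C8 breaks and C6-O1 breaks. C9-C6 rises to a double bond, and O1-C8 rises to a double bond. As drawn, no bond of the methyl group, the phenyl ring or the nitro group changes.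

The drawings show which atoms part company; they are silent on the rest. Three questions remain open. Where along the path does the transition state lie? Do C6-O1 and C9-C8 change together, or one after the other? And how high is the barrier?

Two conventions apply below. Barriers are counted from the minimum at the reactant end of the path; unless something else is named they are given in electronic energy, in the gas phase, at B3LYP-D3(BJ)/def2-SVP. Likewise, by bond order is meant the Wiberg bond order in the IAO basis.

The path is best read through the two ring bonds that break, taken from the reactant end onward. Within the ring, at 3% of the stretch of the path in which the bonds change the electronic energy at B3LYP-D3(BJ)/def2-SVP in the gas phase is 8.6 kcal/mol above the minimum at the reactant end of the path, with C9-C8 at 1.51 Å (bond order 0.94), C6-O1 at 1.66 Å (0.77).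

The same pair of ring bonds is the thing to look at again further along the path, with the carbon-carbon distance and the carbon-oxygen distance read side by side. In the ring, at 51% of that stretch the energy is 31.9 kcal/mol, with C9-C8 at 1.67 Å (bond order 0.72), C6-O1 at 2.22 Å (0.22).

Where, then, is the saddle point? On this path, the transition state lies at 56% of the stretch of the path in which the bonds change, and judged by how far the bond changes have come, the transition state is central.

The question of sequence comes next, and it concerns the two breaking bonds alone. As for the sequence, along the path C6-O1 changes before C9-C8. Each bond also has its own mark on the path: C6-O1 is half changed at 37% of the stretch of the path in which the bonds change, and C9-C8 is half changed at 64% of that stretch.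

There remains the height of the crest. The climb comes out as a barrier in electronic energy above the minimum at the reactant end of the path at B3LYP-D3(BJ)/def2-SVP in the gas phase that comes to 32.4 kcal/mol. Beside it stands a barrier in electronic energy above the minimum at the reactant end of the path at ωB97M-V/def2-TZVP//B3LYP-D3(BJ)/def2-SVP in the gas phase that comes to 38.9 kcal/mol.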